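The reaction as drawn is `C/[N:6]=[C:4](\c1ccc(C#N)cc1)[O:2][C:8](C)=O>>C[N:6]([C:4](c1ccc(C#N)cc1)=[O:2])[C:8](C)=O`. On the left side, N6 carries a methyl group and stands in a double bond to C4. C4 also carries an aryl ring with a cyano group in the para position, and a single bond to O2. O2 in turn is bonded to C8, the carbonyl carbon of an acetyl group, so this oxygen bridges two carbons.

Which group changes its place between the two sides? The acetyl group does. On the right side it stands on N6, which keeps its methyl group and is now bonded to three carbons: the methyl carbon, C4 and C8. O2 remains on C4 and has lost its link to C8. The left side has one carbonyl group, at C8; the right side has two, at C4 and C8.

Which bonds have to change for that? One bond forms and one breaks, and C8 is the atom they share: N6-C8 forms, O2-C8 breaks. At C4 the double bond passes from nitrogen to oxygen. The methyl group on N6, the aryl ring and the cyano group keep all their bonds as drawn, and so does the acetyl group apart from the link at C8.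

Where does C8 go? O2 and N6 are both bonded to C4, so the acetyl group passes from one neighbour of C4 to the other, within a single molecule, and one carbon separates its starting atom from its final atom.

What does that passage cost? No structure was relaxed in a solvent: each number there rests on single points at the gas-phase geometries and is set against the gas phase; energies are electronic, at B3LYP-D3(BJ)/def2-SVP, the barrier counted from the minimum at the reactant end of the path; 0.5 kcal/mol or less counts as about the same. The calculation gives the step a barrier of 15.6 kcal/mol in the gas phase. The conductor-like model lowers the barrier by 0.5 kcal/mol in acetonitrile and lowers it by 0.3 kcal/mol in toluene: both count as about the same as in the gas phase. SMD lowers the barrier by 0.9 kcal/mol in acetonitrile and lowers it by 1.0 kcal/mol in toluene. Between the conductor-like model and SMD the barrier differs most for toluene: by 0.7 kcal/mol, SMD's being the lower.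

By charge is meant the IAO charge. The labelled atoms are N6, the nitrogen bearing the methyl group; C4, the carbon bearing the aryl ring; O2, the oxygen on C4; and C8, the carbonyl carbon of the acetyl group: N6-C8 forms, O2-C8 breaks, C4-O2 rises to a double bond and C4-N6 drops to a single bond. Signs aside, the labelled atoms bear about as much charge at the transition state as at the reactant end of the path. Take 100 steps computed alike whose labelled atoms bear about as much charge, signs aside, at the transition state: acetonitrile in the conductor-like model lowers the barrier in 48 of them, leaves it about the same in 35 and raises it in 17; this step is among the 35 with about the same barrier; in SMD acetonitrile lowers this step's barrier.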